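Which bonds change between the labelled atoms of this step, and what do its computed barriers say for a next step of its class? The groups at the reacting atoms can be read straight off the reaction as drawn, `COC(=O)[c:3]1c(=O)o[cH:2][cH:6][cH:4]1.C[C:7](C=O)=[CH2:9]>>COC(=O)[C@:3]12C(=O)O[C@H:2]([CH:6]=[CH:4]1)[CH2:9][C@:7]2(C)C=O`. The step drawn here, read from left to right, is a Diels-Alder reaction of a 2-pyrone with an alkene.

The pyrone is a six-membered ring of five carbons and one oxygen, closed as a lactone. C3 carries the methyl ester group, has no hydrogen and stands next to the lactone carbonyl carbon. C2, the other reacting atom of this ring, carries one hydrogen and is bonded to the ring oxygen. Between them lie C4 and C6, each with one hydrogen: C4 is bonded to C3, and C6 to C2. In the alkene, C7 carries a methyl group and a formyl group and has no hydrogen, while C9 is a methylene end.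

Two bonds form. C3-C7 forms between the ester-bearing ring carbon and the carbon with the methyl and formyl groups, and C2-C9 forms between the oxygen-bearing ring carbon and the methylene end. C7-C9 drops to a single bond. C3-C4 drops to a single bond, C6-C2 drops to a single bond, and C4-C6 rises to a double bond.

In the product a new ring runs through C3, C4, C6, C2, C9 and C7, and the lactone links C3 to C2 as a bridge. C3 and C7 are now neighbouring quaternary carbons that hold their ester, methyl and formyl groups, C2 bears its hydrogen and the ring oxygen, and C9 bears two hydrogens.

Counted from the separated molecules: electronic energies, gas phase, geometries from B3LYP-D3(BJ)/def2-SVP throughout. This step's barrier reads 16.9 kcal/mol at M06-2X/def2-TZVP and 17.3 kcal/mol at ωB97M-V/def2-TZVP, a move by +0.4 kcal/mol. Eight of ten of the 31 steps of its class computed alike show a move between -0.4 kcal/mol and +0.5 kcal/mol, with a median of 0.0 kcal/mol: this step lies inside that span. A small median move, 0.0 kcal/mol: on a next step of this class computed alike allow for 0.5 kcal/mol around the barrier at M06-2X/def2-TZVP with the median added: so near the sum came to the barrier at ωB97M-V/def2-TZVP in eight of ten or more of these steps. For this step the sum is 16.9 kcal/mol and the barrier at ωB97M-V/def2-TZVP 17.3 kcal/mol: 0.4 kcal/mol apart, within the allowance.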